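Exam question: in `Cl[C:6]1=[CH:9]C[CH:3]=[CH:5]1.COC(=O)[C:7](SC)=[CH2:4]>>COC(=O)[C@@:7]1(SC)[C@@H:3]2C[C@@H:9]([C:6](Cl)=[CH:5]2)[CH2:4]1`, which bonds change, how far has each come at the transition state, and how high is the barrier?

The ring of atoms in which the bonds change has six members, running C9, C6, C5, C3, C7, C4 and back to C9. The step drawn here, read from left to right, is a Diels-Alder reaction. Partner A is `Cl[C:6]1=[CH:9]C[CH:3]=[CH:5]1`, which bears C3, C5, C6 and C9, and partner B is `[CH2:4]=[C:7](SC)C(=O)OC`, which bears C4 and C7. Read from the drawing, C9-C4 and C3-C7 form as new bonds, each joining a carbon of partner A to a carbon of partner B. C9-C6 and C5-C3 drop to single bonds, C6-C5 rises to a double bond, and C4-C7 drops to a single bond. Chlorine stands on C6, and C3 and C9 are linked through the methylene carbon of the five-membered ring. C7 bears the methoxycarbonyl group and a methylthio group, whereas C4 is a methylene end. Do the two new bonds advance evenly, with C7 carrying two groups and C4 only hydrogens? Which partner gives up electrons?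

The optimised saddle point, endo with respect to the methoxycarbonyl group, has lengths of 2.01 Å for C9-C4 and 2.59 Å for C3-C7 at the transition state. Set beside these stand C9-C4 measuring 1.56 Å at the product end of the path and C3-C7 measuring 1.57 Å.

How far has each bond come? Here the bond orders are of Wiberg's kind, in the IAO basis and the charges are IAO charges, at B3LYP-D3(BJ)/def2-SVP. The bond order of C9-C4 at the transition state, 0.48, is larger than that of C3-C7, 0.20. C9-C4 has made 50% of its change in bond order at the transition state, while C3-C7 has made 21% of its change in bond order. Along the path C3-C7 lags behind C9-C4, and along the path the bonds change in one stage. For the pair of new bonds the calculation reports a synchronicity of 0.60 at the transition state. The two forming bonds have made 35% of their change in bond order on average at the transition state, and this is an early transition state.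

On the question of electrons, partner A has given up 0.18 e of charge at the transition state, and partner B has taken up 0.18 e of charge at the transition state.

Now the height of the step. Unless something else is named, an energy here is an electronic energy at ωB97M-V/def2-TZVP on geometries from B3LYP-D3(BJ)/def2-SVP in the gas phase and a barrier is counted from the separated molecules. The calculation gives a barrier of 10.7 kcal/mol above the separated molecules, in electronic energy at ωB97M-V/def2-TZVP//B3LYP-D3(BJ)/def2-SVP in the gas phase. What does bending the partners into shape cost, and what do they gain from each other? The 14.4 kcal/mol of electronic energy to distort partner A, the 11.8 kcal/mol of electronic energy to distort partner B and the electronic interaction energy of -21.7 kcal/mol between them add up to the barrier of 4.5 kcal/mol in electronic energy above the separated molecules at B3LYP-D3(BJ)/def2-SVP in the gas phase.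

Where does the step end? The path arrives at a reaction energy of -33.1 kcal/mol between the separate, relaxed molecules of the two sides, in electronic energy at ωB97M-V/def2-TZVP//B3LYP-D3(BJ)/def2-SVP in the gas phase.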